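What happens in this step, and how much does its barrier depend on the kind of calculation?

Begin with the groups on and next to the reacting atoms in the reaction as drawn: `[H]/[N:9]=[CH:7]/O.[H]/N=C\[CH2:1][CH:8]=[C:6]=C>>[H]/N=C\[CH:1]=[CH:8]\[C:6](=C)[CH:7](O)[NH2:9]`. Steps of two public data sets, computed anew, with the same pattern of forming, breaking and order-changing bonds between the same elements make up its class.

One molecule holds a single carbon, C7, which carries a hydroxyl group and one hydrogen and is double-bonded to N9; N9 carries one hydrogen of its own. The other molecule is an open chain with an imine group at one end and an allene at the other. C1 is the methylene carbon between them: it bears H1 and a second hydrogen, and it is bonded to the imine carbon and to C8. C8 bears one hydrogen and is double-bonded to C6, the central carbon of the allene, and C6 is double-bonded in turn to a terminal methylene carbon. Neither molecule holds a ring, and neither carries a formal charge.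

Now the changes. C7-C6 forms, joining the two molecules carbon to carbon. N9-H1 forms and C1-H1 breaks: H1 passes from the methylene carbon of the chain to the nitrogen of the other molecule. C6-C8 drops to a single bond, C8-C1 rises to a double bond, and C7-N9 drops to a single bond. At the saddle point, C7, C6, C8, C1, H1 and N9 make up a ring of six atoms. The imine group and the double bond from C6 to its terminal methylene carbon stand on both sides of the arrow as drawn. In the product, a single open chain, C7 bears the hydroxyl group, one hydrogen and C6, and N9 now bears two hydrogens, the former H1 among them.

On geometries from B3LYP-D3(BJ)/def2-SVP throughout: electronic energies in the gas phase, with barriers from the separated molecules. +2.2 kcal/mol: by so much this step's barrier moves from M06-2X/def2-TZVP, 35.0 kcal/mol, to ωB97M-V/def2-TZVP, 37.2 kcal/mol. The 52 steps of its class computed alike show +1.4 kcal/mol in the median for that change, eight of ten between +0.3 kcal/mol and +2.1 kcal/mol: this step lies over the upper end of that span. The barrier at M06-2X/def2-TZVP with the class's median added came within 1.1 kcal/mol of the barrier at ωB97M-V/def2-TZVP in eight of ten or more of these steps: allow for as much on a next step of the class. For this step too the sum came within the allowance: 36.4 kcal/mol, 0.8 kcal/mol from its barrier at ωB97M-V/def2-TZVP; that allowance is the span's longer side: a step can lie beyond the nearer end of the span and within the allowance; with nothing added the two barriers lie 2.2 kcal/mol apart; this step is itself among the 52 steps counted.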